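`C[C:6](C[CH:2]=[O:5])([OH:8])[CH2:9]N`

Notes to self on a pair of rearrangements. What stays the same: both reactants carry a tertiary carbon C6 with a methyl group, a hydroxyl group O8-H8, a two-carbon arm that finishes in the aldehyde C2-O5, and a methylene C9. In both, C9-C6 breaks and C2-C9 forms, while O8-H8 breaks and O5-H8 forms. In the product C6-O8 rises to a double bond and C2-O5 drops to a single bond. The reacting atoms form a ring of six atoms at the transition state. The amino member is `C[C:6](C[CH:2]=[O:5])([OH:8])[CH2:9]N>>C[C:6](C[CH:2]([OH:5])[CH2:9]N)=[O:8]` and the hydroxy member is `C[C:6](C[CH:2]=[O:5])([OH:8])[CH2:9]O>>C[C:6](C[CH:2]([OH:5])[CH2:9]O)=[O:8]`.

What changes: the group on C9, an amino group in one reactant and a hydroxy group in the other. C9 is the atom that gives up one carbon-carbon bond and takes on another, which puts the swapped group directly on a reacting atom.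

Questions to keep open. How high is the barrier in each member? How far have the two bonds at C9 come at the saddle point? Does the hydrogen H8 sit differently between O8 and O5?

A word on conventions before any energy: unless something else is named, an energy here is an electronic energy at B3LYP-D3/TZVP in the gas phase, and a barrier is counted from the reactant as the data set optimised it on its own. The energies are the RGD1 data set's own, at B3LYP-D3/TZVP; the set assigned each saddle point to its reaction with a trained classifier and reports no path followed from any of them at a DFT level; bond orders and charges are ours, at B3LYP-D3(BJ)/def2-SVP on the data set's geometries.

For the climb, the calculation gives that the barrier in electronic energy at B3LYP-D3/TZVP in the gas phase (above the reactant as the data set optimised it on its own) of the hydroxy member and that of the amino member lie 0.8 kcal/mol apart, which counts as about the same.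

Now the saddle points, bond by bond, and for that: the bond orders are of Wiberg's kind, in the IAO basis, at B3LYP-D3(BJ)/def2-SVP on the data set's geometries. The swapped group stands on C9. The bond to ask about next is the breaking one: by the calculation, the share of its change in bond order that C9-C6 has made at the transition state of the amino member, 70%, and the share of its change in bond order that C6-C9 has made at the transition state of the hydroxy member, 69%, are about the same. Its length: C9-C6 at the transition state of the amino member, 2.35 Å, and C6-C9 at the transition state of the hydroxy member, 2.33 Å, are about the same. Then the new bond at the same carbon, where the calculation gives that the share of its change in bond order that C2-C9 has made at the transition state of the amino member, 42%, and the share of its change in bond order that C9-C2 has made at the transition state of the hydroxy member, 42%, are about the same, and C2-C9 at the transition state of the amino member, 2.14 Å, and C9-C2 at the transition state of the hydroxy member, 2.13 Å, are about the same.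

Within each member, how do these two bonds stand against each other? For the amino member, at the transition state of the amino member, C2-C9 is less advanced than C9-C6. For the hydroxy member, at the transition state of the hydroxy member, C9-C2 is less advanced than C6-C9.

Next the hydrogen, which sits further off from the swapped group. On the old bond to oxygen the calculation finds that the share of its change in bond order that O8-H8 has made at the transition state of the amino member, 27%, and that at the transition state of the hydroxy member, 26%, are about the same, and O8-H8 at the transition state of the amino member, 1.06 Å, and that bond at the transition state of the hydroxy member, 1.05 Å, are about the same. On the new one, the share of its change in bond order that O5-H8 has made at the transition state of the amino member, 26%, and that at the transition state of the hydroxy member, 24%, are about the same, and O5-H8 at the transition state of the amino member, 1.49 Å, and that bond at the transition state of the hydroxy member, 1.51 Å, are about the same. Setting hydrogen against carbon inside each member: at the transition state of the amino member, O8-H8 is less advanced than C2-C9, and at the transition state of the hydroxy member, O8-H8 is less advanced than C9-C2. The two bonds to H8 against each other: O8-H8 and O5-H8 are about equally far along at the transition state of the amino member, and at the transition state of the hydroxy member, O8-H8 and O5-H8 are about equally far along.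

On position, the calculation finds that the transition state is central in both members.

Finally the product side, where the calculation gives that the reaction energy in electronic energy at B3LYP-D3/TZVP in the gas phase (between the molecules of the two sides, each as the data set optimised it on its own) for the amino member, -5.4 kcal/mol, is higher than that for the hydroxy member, -7.5 kcal/mol.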